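In `CO[c:4]1o[cH:7][cH:8][cH:6]1` the ring carbon C4 carries a methoxy group and stands next to the ring oxygen, and C7, the other carbon next to that oxygen, carries a hydrogen. In `Fc1ccccc1C[CH:9]=[O:5]` the aldehyde carbon C9 is double-bonded to O5 and carries a methylene group, which links it to a benzene ring with a fluorine ortho to that link. The whole step as drawn is `CO[c:4]1o[cH:7][cH:8][cH:6]1.Fc1ccccc1C[CH:9]=[O:5]>>CO[C@@:4]12O[C@@H:7]([CH:8]=[CH:6]1)[C@H:9](Cc1ccccc1F)[O:5]2`. As drawn, from left to right, this step is a hetero-Diels-Alder reaction of a diene with a heterodienophile. The new bonds are C7-C9 and C4-O5, C8-C6 rises to a double bond, and C7-C8, C6-C4 and C9-O5 each drop to a single bond. On this exo path the reacting atoms form a ring of six atoms at the transition state.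

The forecaster reasoned that the methoxy group on C4 would push electron density into the ring, and that this should lower the barrier. The forecaster argued that the ring would have to give up its aromatic stabilisation and that the carbonyl pi bond would resist, so the barrier should stay up. The forecaster thought that two new sigma bonds in place of two pi bonds would be favourable, but that the lost ring stabilisation and the bridged framework would take back part of that gain. It expected the reaction to release energy on balance.

One convention comes first. Unless something else is named, an energy here is an electronic energy at ωB97M-V/def2-TZVP on geometries from B3LYP-D3(BJ)/def2-SVP in the gas phase and a barrier is counted from the separated molecules. How high is the climb? The blind forecast of 23.0 kcal/mol for the barrier in electronic energy above the separated molecules at ωB97M-V/def2-TZVP//B3LYP-D3(BJ)/def2-SVP in the gas phase proved 10.4 kcal/mol too high. The calculation finds a 12.6 kcal/mol barrier above the separated molecules, in electronic energy at ωB97M-V/def2-TZVP//B3LYP-D3(BJ)/def2-SVP in the gas phase.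

With zero-point energy included, the figure becomes a 14.7 kcal/mol barrier above the separated molecules, in electronic energy with zero-point energy at ωB97M-V/def2-TZVP//B3LYP-D3(BJ)/def2-SVP in the gas phase. The enthalpy of activation is the difference in enthalpy between the saddle point and the starting molecules. Enthalpy comes next, as a 13.8 kcal/mol barrier above the separated molecules, in enthalpy at ωB97M-V/def2-TZVP//B3LYP-D3(BJ)/def2-SVP in the gas phase. Free energy enters with a 29.1 kcal/mol barrier above the separated molecules, in free energy (harmonic, 1 atm) at ωB97M-V/def2-TZVP//B3LYP-D3(BJ)/def2-SVP in the gas phase. A different treatment of the low modes gives a 29.5 kcal/mol barrier above the separated molecules, in free energy (low modes after Grimme, 1 atm) at ωB97M-V/def2-TZVP//B3LYP-D3(BJ)/def2-SVP in the gas phase. Changing the standard state gives a 27.2 kcal/mol barrier above the separated molecules, in free energy (harmonic, 1 M) at ωB97M-V/def2-TZVP//B3LYP-D3(BJ)/def2-SVP in the gas phase. With both changes in place, the figure is a 27.6 kcal/mol barrier above the separated molecules, in free energy (low modes after Grimme, 1 M) at ωB97M-V/def2-TZVP//B3LYP-D3(BJ)/def2-SVP in the gas phase.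

Now the same geometries under other methods. The barrier in electronic energy above the separated molecules in the gas phase, always with the saddle point and the minima on both sides as optimised at B3LYP-D3(BJ)/def2-SVP, comes to 9.5 kcal/mol at B3LYP-D3(BJ)/def2-SVP, 14.3 kcal/mol at B3LYP-D3(BJ)/def2-TZVP, 12.1 kcal/mol at M06-2X/6-311+G(d,p), 14.7 kcal/mol at M06-2X/def2-TZVP and 12.6 kcal/mol at ωB97M-V/def2-TZVP. Set against the geometry's own method, going from B3LYP-D3(BJ)/def2-SVP to B3LYP-D3(BJ)/def2-TZVP//B3LYP-D3(BJ)/def2-SVP, in electronic energy in the gas phase, raises the barrier, counted from the separated molecules, by 4.8 kcal/mol. In the same comparison, going from B3LYP-D3(BJ)/def2-SVP to M06-2X/6-311+G(d,p)//B3LYP-D3(BJ)/def2-SVP, in electronic energy in the gas phase, raises the barrier, counted from the separated molecules, by 2.6 kcal/mol. Likewise, going from B3LYP-D3(BJ)/def2-SVP to M06-2X/def2-TZVP//B3LYP-D3(BJ)/def2-SVP, in electronic energy in the gas phase, raises the barrier, counted from the separated molecules, by 5.2 kcal/mol.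

Continuum solvent comes last. The barrier, counted from the separated molecules, rises by 2.7 kcal/mol on the way from the gas phase into a conductor-like polarizable continuum model of acetonitrile, at B3LYP-D3(BJ)/def2-SVP, in electronic energy. Beside that, the barrier, counted from the separated molecules, rises by 3.0 kcal/mol on the way from the gas phase into the SMD (solvation model based on density) continuum model of acetonitrile, at B3LYP-D3(BJ)/def2-SVP, in electronic energy. For a second solvent, the barrier, counted from the separated molecules, rises by 1.4 kcal/mol on the way from the gas phase into a conductor-like polarizable continuum model of toluene, at B3LYP-D3(BJ)/def2-SVP, in electronic energy. With its other model, the barrier, counted from the separated molecules, rises by 1.8 kcal/mol on the way from the gas phase into the SMD (solvation model based on density) continuum model of toluene, at B3LYP-D3(BJ)/def2-SVP, in electronic energy.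

That leaves the place where the step ends. The blind forecast of -5.0 kcal/mol for the reaction energy in electronic energy between the separate, relaxed molecules of the two sides at ωB97M-V/def2-TZVP//B3LYP-D3(BJ)/def2-SVP in the gas phase proved 3.0 kcal/mol too high. The two sides show a reaction energy of -8.0 kcal/mol between the separate, relaxed molecules of the two sides, in electronic energy at ωB97M-V/def2-TZVP//B3LYP-D3(BJ)/def2-SVP in the gas phase. The geometry's own method shows a reaction energy of 5.5 kcal/mol between the minima at the two ends of the path, in electronic energy at B3LYP-D3(BJ)/def2-SVP in the gas phase. The path's ends show a reaction energy of -1.7 kcal/mol between the minima at the two ends of the path, in electronic energy at ωB97M-V/def2-TZVP//B3LYP-D3(BJ)/def2-SVP in the gas phase.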